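`CC(C)[N+:7]([B-:8](F)(F)[CH2:3][CH:1]=[CH2:4])=[CH2:6]>>CC(C)[N:7]([B:8](F)F)[CH2:6][CH2:4][CH:1]=[CH2:3]`

`COC(OC)[N+:7]([B-:8](F)(F)[CH2:3][CH:1]=[CH2:4])=[CH2:6]>>COC(OC)[N:7]([B:8](F)F)[CH2:6][CH2:4][CH:1]=[CH2:3]`

Taken from left to right as drawn, each of the two reactions is a transfer of the allyl group from boron to the imine carbon within the adduct of an allylborane with an imine, over a ring of six, giving an aminoborane.

The isopropyl member and the dimethoxymethyl member have the same reacting atoms, with the same labels. On the left-hand side of each stands a single neutral adduct. N7 carries a formal positive charge and is bonded to B8 and, by a double bond, to the methylene carbon C6. B8 carries a formal negative charge, two fluorines and the allyl group, which is attached through C3 and has its double bond between C1 and C4. On the right-hand side of each stands an aminoborane with no formal charges. C4-C6 forms and C3-B8 breaks. C1-C3 rises to a double bond, C4-C1 drops to a single bond, and N7-C6 drops to a single bond. N7 now bears a chain of the four carbons C6, C4, C1 and C3, and B8 has N7 and the two fluorines as its neighbours. The one group changed is the substituent on N7: isopropyl in the isopropyl member, dimethoxymethyl in the dimethoxymethyl member, whose attached carbon bears two methoxy groups in place of two methyl groups. On both sides this group stands on N7, an end of the N7-C6 bond, next to C6 and B8.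

The level B3LYP-D3(BJ)/def2-SVP and electronic energy are common to the four reaction energies; two reaction energies within 1.0 kcal/mol of each other are too close to call; otherwise the more negative one is named as the lower; both reaction energies are defined alike: the difference between the reactant and the product, each at its lowest located minimum, with the left-hand side subtracted; reactants and products keep their gas-phase structures, and the solvent model is applied to these in a single-point calculation.

In the gas phase, -25.1 kcal/mol is computed as the reaction energy of the isopropyl member, -27.0 kcal/mol as that of the dimethoxymethyl member; the two differ by 1.9 kcal/mol, with the dimethoxymethyl member the lower.

Taken in a conductor-like polarizable continuum model of acetonitrile, the reaction energy is -19.0 kcal/mol in the isopropyl member's case and -22.9 kcal/mol in the dimethoxymethyl member's, so that the dimethoxymethyl member lies 3.9 kcal/mol lower.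

Run the dimethoxymethyl member's reaction forwards and the isopropyl member's backwards, on paper: the energy of that exchange is the dimethoxymethyl member's reaction energy less the isopropyl member's.

On going from the gas phase to the conductor-like model of acetonitrile the reaction energy of the isopropyl member shifts by +6.1 kcal/mol, the one of the dimethoxymethyl member by +4.1 kcal/mol; with its sign, the difference is -1.9 kcal/mol before and -3.9 kcal/mol after the change, 2.0 kcal/mol apart.

For 182 counted pairs from 134 reactions of the class, a reaction energy shifts by 5.5 kcal/mol in the median, a difference by 0.6 kcal/mol (sizes only); eight in ten differences change by 1.2 kcal/mol at most; for the 102 pairs that can be ranked in the gas phase, the ranking in the conductor-like model of acetonitrile is the same in 86, reversed in none and too close to call in 16; the pairs counted for the class include this pair.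

In the case of one more pair from this class, the difference in the gas phase serves as the estimate in the conductor-like model of acetonitrile, to within 1.2 kcal/mol eight times out of ten; in 86 of the 102 ranked pairs the lower member stays the same; one reaction energy alone shifts by 5.5 kcal/mol in the median, at least double the 0.6 kcal/mol of a difference; agreement between the two settings is counted; the accuracy of the continuum model is a separate matter.

Carried over unchanged, this pair's difference would be off by 2.0 kcal/mol, outside the 1.2 kcal/mol allowed; the dimethoxymethyl member stays the lower member, in the gas phase and in the conductor-like model of acetonitrile.

How often such an estimate holds was counted on some computed cases of the class; for further cases it may hold less often.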